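The question is how high the barrier of the step `CC(=O)[N:8]=[S@@:4](C(C)C)[CH2:7][C:2](C)=[CH2:3]>>CC(=O)[N:8]([CH2:3][C:2](C)=[CH2:7])[S:4]C(C)C` stands and what its transition state looks like.

The forecaster could see the two structures, the bonds that change, the level and the medium; it could see no number of the calculation. The step drawn here, read from left to right, is a [2,3] rearrangement of an allyl sulfilimine to an N-allyl sulfenamide. In the reactant, S4 carries three groups: the isopropyl group, the nitrogen N8 and the allyl chain through C7. N8 bears the acetyl group, C2 bears a methyl group and stands between C7 and C3, and C3 is the methylene end of the chain. In the product, N8 carries the acetyl group, the sulfur S4 and the carbon C3, while S4 keeps its isopropyl group. The allyl chain thus changes its point of attachment: joined through C7 to sulfur on the left, it is joined through C3 to nitrogen on the right. So C7-S4 breaks and C3-N8 forms. C3-C2 drops to a single bond, as does S4-N8, and C2-C7 rises to a double bond.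

The forecaster reasoned that the acetyl group would draw on the nitrogen lone pair. It expected a less nucleophilic nitrogen at N8, and that should raise the barrier somewhat. The forecaster assumed that the methyl group on C2 would help the rearrangement by easing partial positive character on the allyl fragment. The forecaster judged that the product should be far more stable than the polarised sulfur-nitrogen unit of the reactant, so the step should be distinctly exothermic. The forecaster expected C3-N8 to be still long at the transition state. It expected C7-S4 to be stretched well beyond its normal length, since carbon-sulfur bonds should loosen readily. The forecaster concluded that the driving force and the extended forming bond should place the transition state early, closer to the reactant than to the product.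

The answer begins with the geometry of the two bonds named in the drawing. For the bond that breaks, the optimised structure has a C7-S4 distance of 1.87 Å at the reactant end of the path. Next comes a C7-S4 distance of 2.52 Å at the transition state; the forecast of 2.50 Å for C7-S4 came out 0.02 Å too short, which counts as a hit. The bond that forms has two computed distances to set side by side, a C3-N8 distance of 1.47 Å at the product end of the path and a C3-N8 distance of 2.28 Å at the transition state. The forecast of 2.20 Å for C3-N8 came out 0.08 Å too short, which counts as a hit.

Then comes the question of energy. For all that follows, the level is M06-2X/def2-TZVP//B3LYP-D3(BJ)/def2-SVP in the gas phase, the energies are given in electronic energy and a barrier is counted from the minimum at the reactant end of the path, unless something else is named. The energy balance of the step is a reaction energy that comes to -18.9 kcal/mol in electronic energy between the minima at the two ends of the path at M06-2X/def2-TZVP//B3LYP-D3(BJ)/def2-SVP in the gas phase. The climb comes out as a barrier of 22.5 kcal/mol in electronic energy above the minimum at the reactant end of the path at M06-2X/def2-TZVP//B3LYP-D3(BJ)/def2-SVP in the gas phase. The blind forecast of 21.0 kcal/mol for the barrier in electronic energy above the minimum at the reactant end of the path at M06-2X/def2-TZVP//B3LYP-D3(BJ)/def2-SVP in the gas phase came out 1.5 kcal/mol too low, which counts as a hit.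

What remains is the look of the saddle point, and how far each bond has come there. By bond order is meant the Wiberg bond order in the IAO basis, by charge the IAO charge, at B3LYP-D3(BJ)/def2-SVP. The path runs in one stage. On the sulfur the calculation places a charge of 0.82 e on S4 at the reactant end of the path and a charge of 0.50 e on S4 at the transition state. The nitrogen carries a charge of -0.70 e on N8 at the reactant end of the path and a charge of -0.56 e on N8 at the transition state. The bonds named in the drawing appear as C3-N8 with a bond order of 0.28 and C7-S4 with a bond order of 0.33. The carbon frame between them has C2-C7 with a bond order of 1.44 and C3-C2 with a bond order of 1.47. C3-N8 has made 29% of its change in bond order, and C7-S4 has made 62% of its change in bond order. C7-S4 is further along than C3-N8 at the transition state. The two forming and breaking bonds have made 45% of their change in bond order on average at the transition state, with a synchronicity of 0.63 at the transition state. On the place of the saddle point along the path, the blind forecast that the transition state would be early does not hold: the saddle point is central.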